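The bonds to make and break can be read from `C[C:5](=[CH:6][CH-:7][N+:3](C(F)F)=[CH2:9])[CH3:10]>>C[C:5](/[CH:6]=[CH:7]\[N:3](C(F)F)[CH3:9])=[CH2:10]`: H10-C9 forms and H10-C10 breaks. As drawn, from left to right, this step is a [1,6] shift of hydrogen from a methyl group, cis to the dipole on the far carbon of the vinyl group, to the methylene end of a vinyl azomethine ylide, giving an N-methyl-1-aminodiene.

On the left stands the ylide `[CH2:9]=[N+:3]([CH-:7][CH:6]=[C:5](C)[CH3:10])C(F)F`, with N3 carrying the formal plus charge and C7 the formal minus charge. N3 has three partners: C9 by a double bond, C7 by a single bond, and the carbon of a difluoromethyl group. C9 is a methylene end with two hydrogens. C7 bears one hydrogen and is joined to C6, and C5-C6 is drawn double. C5 carries two methyl groups; C10 is one of them, and H10 is one of its three hydrogens. On the right stands the neutral diene `[CH2:10]=[C:5](C)/[CH:6]=[CH:7]\[N:3]([CH3:9])C(F)F`, with no formal charges. H10 passes from C10 to C9, so C9 becomes a methyl group on N3 and C10 becomes a methylene end with two hydrogens. N3-C9 drops to a single bond, which gives N3 three single bonds. C10-C5 rises to a double bond. C5-C6 drops to a single bond. C6-C7 rises to a double bond, drawn with C5 and N3 cis across it.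

By reaction energy is meant the difference between the reactant and the product, each at its lowest located minimum; one set of geometries, optimised at B3LYP-D3(BJ)/def2-SVP, serves both levels; all energies are electronic energies in the gas phase. This step's reaction energy is -27.5 kcal/mol at B3LYP-D3(BJ)/def2-SVP and -33.7 kcal/mol at ωB97M-V/def2-TZVP: a shift of -6.2 kcal/mol. Among the 127 steps counted for this class, the shift has its median at -4.5 kcal/mol; -5.7 kcal/mol to -3.3 kcal/mol holds eight of ten; among those counted, this step lies under that span. With a further step of this class in hand, take 4.5 kcal/mol off the value at B3LYP-D3(BJ)/def2-SVP, and the result estimates that step's reaction energy at ωB97M-V/def2-TZVP, give or take 1.2 kcal/mol, as far as that span reaches from the median; such a margin covers the move from one level to the other and says nothing of the error left at the second. For this step the rule yields -27.5 kcal/mol less 4.5 kcal/mol, that is -32.0 kcal/mol; at ωB97M-V/def2-TZVP the calculation gives -33.7 kcal/mol, a gap of 1.7 kcal/mol, outside the margin; taken over unchanged, the value at B3LYP-D3(BJ)/def2-SVP would lie 6.2 kcal/mol from the one at ωB97M-V/def2-TZVP.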